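In `CC1C[C:7](C)([N:1]=[O:2])[CH:4]1[NH2:9]` a four-membered carbon ring carries its functional groups on two neighbouring atoms. C7 bears a methyl group and a nitroso group, whose nitrogen is N1 and whose oxygen is O2. C4, the next ring atom, bears one ring hydrogen and an amino group, with N9 as its nitrogen and H9 as one of its two hydrogens. The other two ring atoms are a methylene carbon next to C7 and a methyl-bearing carbon next to C4. The ring bond C7-C4 thus joins the carbon that holds the nitroso group to the carbon that holds the amino group.

The step as drawn is `CC1C[C:7](C)([N:1]=[O:2])[CH:4]1[NH2:9]>>[H]/[N:9]=[CH:4]/C(C)C/[C:7](C)=[N:1]/[OH:2]`. Setting the two sides against each other, the ring is gone in the open-chain product. C7-C4 breaks, N9-H9 breaks, and O2-H9 forms. C4-N9 rises to a double bond, C7-N1 rises to a double bond, and O2-N1 drops to a single bond. C4 is now the carbon of an imine group and C7 the carbon of an oxime group, whose oxygen holds H9. The methyl groups and the methylene carbon stand outside the list of bonds that change. At the transition state the reacting atoms H9, N9, C4, C7, N1 and O2 form a ring of six atoms.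

Three questions are open. Where along the path does the transition state lie? How high is it? And does C7-C4 change together with the two bonds to H9, or do they change one after the other?

What follows is electronic energy at B3LYP-D3(BJ)/def2-SVP in the gas phase wherever nothing else is named, with each barrier counted from the minimum at the reactant end of the path. In the same way, bond orders are Wiberg bond orders in the IAO basis.

The transition state is the place to inspect C7-C4 and the two bonds to H9, and in the calculation at 54% of the stretch of the path in which the bonds change the electronic energy at B3LYP-D3(BJ)/def2-SVP in the gas phase is 20.2 kcal/mol above the minimum at the reactant end of the path, with O2-H9 at 1.42 Å (bond order 0.27), N9-H9 at 1.15 Å (0.62), C7-C4 at 2.29 Å (0.21). As for its place on the path, judged by how far the bond changes have come, the transition state is central. In the calculation, the climb to this point comes out as a 20.2 kcal/mol barrier in electronic energy above the minimum at the reactant end of the path at B3LYP-D3(BJ)/def2-SVP in the gas phase. Beside it stands a 27.3 kcal/mol barrier in electronic energy above the minimum at the reactant end of the path at ωB97M-V/def2-TZVP//B3LYP-D3(BJ)/def2-SVP in the gas phase.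

The sequence of the bond changes is the next matter. Along the computed route, the path has a single stage. For the ring bond, along the path C7-C4 changes before O2-H9, and along the path C7-C4 changes before N9-H9. The ring bond can be placed on the stretch as well: C7-C4 is half changed at 31% of the stretch of the path in which the bonds change. For the two bonds to H9, N9-H9 is half changed at 59% of that stretch, and O2-H9 is half changed at 60% of that stretch.

The same three bonds are worth reading once more near the close of the stretch, where the attention moves to the former H9 on O2 and to the gap between C7 and C4: at 99% of the stretch of the path in which the bonds change the electronic energy at B3LYP-D3(BJ)/def2-SVP in the gas phase is 1.6 kcal/mol below the minimum at the reactant end of the path, with O2-H9 at 0.98 Å (bond order 0.79), N9-H9 at 2.04 Å (0.06), C7-C4 at 2.55 Å (0.02). At 99% of that stretch the path is not yet at its end: the energy there lies 20.3 kcal/mol above the minimum at the product end of the path. The path has a -21.9 kcal/mol reaction energy in electronic energy between the minima at the two ends of the path at B3LYP-D3(BJ)/def2-SVP in the gas phase.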